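`FC(F)(F)c1ccc([N:6]=[N+:7]=[N-:8])cc1.CO[CH:4]=[CH2:2]>>CO[C@H:4]1[N:8]=[N:7][N:6](c2ccc(C(F)(F)F)cc2)[CH2:2]1`

`FC(F)(F)c1ccc([N:6]=[N+:7]=[N-:8])cc1.C1CC1[CH:4]=[CH2:2]>>FC(F)(F)c1ccc([N:6]2[N:7]=[N:8][C@@H:4](C3CC3)[CH2:2]2)cc1`

Read from left to right, both reactions drawn here are of one class: each is a 1,3-dipolar cycloaddition of an azide to an alkene.

Same in the methoxy member and the cyclopropyl member: the azide, `[N-:8]=[N+:7]=[N:6]c1ccc(C(F)(F)F)cc1`. It is a benzene ring with the azide chain on one carbon and a trifluoromethyl group on the opposite ring carbon. Along the chain, N6 is bonded to the ring, N7 is the middle nitrogen with the formal plus charge, and N8 is the terminal nitrogen with the formal minus charge. The partner in each case is an alkene with one substituent: C2 is the methylene end, C4 is the carbon that bears the group, and the two are joined by a double bond.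

Two bonds form in both reactions, N6-C2 and N8-C4. C2-C4 drops to a single bond, and so does N6-N7. No bond is drawn as breaking, and no atom leaves.

The one change is the group on C4. The methoxy member uses methyl vinyl ether, `[CH2:2]=[CH:4]OC`, with the methoxy oxygen bonded to C4. The cyclopropyl member uses vinylcyclopropane, `[CH2:2]=[CH:4]C1CC1`, with a carbon of the three-membered ring bonded to C4. So the varied group sits directly on an atom that takes a new bond, while C2 carries hydrogens alone.

Each product has a five-membered ring, running N6, N7, N8, C4, C2. The aryl group stays on N6, a double bond joins N7 and N8, and C4 is a stereocentre holding the methoxy or the intact cyclopropyl group.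

The barriers are given in electronic energy, all of them at B3LYP-D3(BJ)/def2-SVP; gaps of 1.0 kcal/mol or less are left uncalled; for either member a barrier is the height above the separated molecules; each structure is the one optimised in the gas phase, with the solvent model added by a single-point calculation.

In the gas phase the calculation gives 16.9 kcal/mol for the methoxy member and 14.1 kcal/mol for the cyclopropyl member: the cyclopropyl member has the lower barrier, by 2.8 kcal/mol.

In a conductor-like polarizable continuum model of toluene the barrier is 17.6 kcal/mol for the methoxy member and 14.7 kcal/mol for the cyclopropyl member: the two lie 2.9 kcal/mol apart, and the cyclopropyl member has the lower barrier.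

Set against the gas phase, the conductor-like model of toluene moves the methoxy member's barrier by +0.7 kcal/mol and the cyclopropyl member's by +0.6 kcal/mol; the gap between the two, counted as the cyclopropyl member's barrier less the methoxy member's, changes from -2.8 kcal/mol to -2.9 kcal/mol, by 0.1 kcal/mol.

With 490 pairs of 505 reactions of this class counted, a single barrier moves by a median of 0.8 kcal/mol, the gap of a pair by a median of 0.3 kcal/mol, signs left aside; eight of ten gaps stay within 0.6 kcal/mol; of the 278 pairs whose gap is called in the gas phase, the order in the conductor-like model of toluene is the same in 253, the reverse in none and too close to call in 25; this pair is one of those counted.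

Where a further pair of the class comes in, what the gap is in the gas phase serves as the estimate in the conductor-like model of toluene, and eight of ten stay within 0.6 kcal/mol of that; against a gap's 0.3 kcal/mol, a barrier's own median move is 0.8 kcal/mol: twice as much or more; the 0.6 kcal/mol comes from the spread of the gaps' moves and says nothing of the error of the continuum model.

With 0.1 kcal/mol, the move of this pair's gap lies within the allowance of 0.6 kcal/mol; and the order stands: the lower barrier is the cyclopropyl member's in the gas phase and in the conductor-like model of toluene.

How often such an estimate holds was counted on some computed cases of the class; for further cases it may hold less often.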